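In `CC/[N:2]=[C:8](\COC(C)=O)[N:7](C)[C:3](C)=O>>CC[N:2](/[C:8](COC(C)=O)=[N:7]/C)[C:3](C)=O` the amidine carbon C8 bears two nitrogens and one carbon arm, a methylene that carries an acetate ester.

The step drawn here, read from left to right, is a 1,3-shift of an acyl group between the two nitrogens of an amidine.

On the left, N7 has three carbon neighbours: C8, a methyl group and the acetyl carbon C3. N2 has two: C8, to which it is double-bonded, and an ethyl group. C3 bears a methyl group and a carbonyl oxygen, so N7 is the nitrogen of an amide, while N2 is an imine-type nitrogen. Neither nitrogen carries a hydrogen, and no atom in the molecule has a formal charge. Across the double bond as drawn, the ethyl group on N2 stands on the same side as the methylene arm on C8.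

The bond C3-N7 breaks, and the new bond C3-N2 forms. N7-C8 rises to a double bond, and C8-N2 drops to a single bond. C3 keeps its methyl group and its oxygen. The ester on the arm holds a second acetyl group, and none of its bonds change.

In the product, N2 bears the ethyl group, the acetyl group and C8, so the amide nitrogen is now N2. N7 bears its methyl group and is double-bonded to C8, with that methyl group drawn on the same side as the methylene arm.

The geometries come from B3LYP-D3(BJ)/def2-SVP; the barriers, electronic energies in the gas phase, count from the reactant at its lowest located minimum.

From B3LYP-D3(BJ)/def2-SVP to B3LYP-D3(BJ)/def2-TZVP this step's barrier goes from 31.4 kcal/mol to 32.3 kcal/mol: by +0.9 kcal/mol.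

The 30 steps of its class computed alike show +0.2 kcal/mol in the median for that change, eight of ten between -0.4 kcal/mol and +0.9 kcal/mol: this step lies at the upper edge of that span.

The class's median move, +0.2 kcal/mol, is small: what counts on a next step of this class computed alike is the allowance: the barrier at B3LYP-D3(BJ)/def2-SVP with the median added came within 0.7 kcal/mol of the barrier at B3LYP-D3(BJ)/def2-TZVP in eight of ten or more of these steps.

Held against this step: the sum, 31.6 kcal/mol, lies 0.7 kcal/mol from the barrier at B3LYP-D3(BJ)/def2-TZVP, 32.3 kcal/mol: inside the allowance.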